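`CC(C)C[CH2:4][CH2:1][S@@+:9](C)[CH2-:5]`

The bonds at stake are H4-C5, to be made, and H4-C4 and C1-S9, to be broken, in the step `CC(C)C[CH2:4][CH2:1][S@@+:9](C)[CH2-:5]>>C[S:9][CH3:5].CC(C)C[CH:4]=[CH2:1]`. The step drawn here, read from left to right, is an alpha',beta elimination of a free sulfonium ylide over five centres, the ylide carbon taking the beta hydrogen, giving an alkene and a sulfide. The reactant is a sulfonium ylide in which S9 carries the formal positive charge and is bonded to three carbons: a methyl group, the methylene C5 with the formal negative charge, and the methylene C1 of a chain. S9 is a stereocentre as drawn. C1 is bonded to C4, which bears H4, another hydrogen and an isobutyl group. In the drawing, the path from C5 to H4 runs over S9, C1 and C4. In the products, the former H4 is bonded to C5, now a methyl group, and S9 is the neutral sulfur of dimethyl sulfide. C4-C1 rises to a double bond, with C1 as the terminal carbon of the alkene. In this class one molecule passes through the saddle point; level, geometries and harmonic frequencies: B3LYP-D3(BJ)/def2-SVP, gas phase; both barriers count from the reactant at its lowest located minimum. No vibration is ever at rest; what all of them keep at absolute zero is the zero-point energy, and its change enters the barrier. In electronic energy the barrier is 11.4 kcal/mol, with zero-point energy 9.1 kcal/mol: this step's correction comes to -2.3 kcal/mol. Over 62 counted steps of the class: a median correction of -2.2 kcal/mol, -2.4 kcal/mol to -1.9 kcal/mol for four in five; this step's correction lies inside that range. An estimate for a further step of the class: its electronic barrier with 2.2 kcal/mol taken off, give or take 0.3 kcal/mol; at least four counted steps in five bear that out. Here: 11.4 kcal/mol less 2.2 kcal/mol leaves 9.2 kcal/mol, against 9.1 kcal/mol computed: 0.1 kcal/mol apart, inside the margin. On the same geometries the more reliable ωB97M-V/def2-TZVP gives this step an electronic barrier of 20.2 kcal/mol.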